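On seeing `c1(cc(on1)-c1[c:3]([O-:1])c(c(c2c1CCC(C)(O2)C)C)C)-c1ccccc1.C[CH2:8][Br:7]>>C1c2c(OC(C)(C1)C)c(C)c([c:3]([O:1][CH2:8]C)c2-c1cc(-c2ccccc2)no1)C.[Br-:7]` the forecaster reasoned that the negatively charged oxygen O1 would attack C8 from the backside and that bromide would leave in the same step. The drawing shows a displacement of halide from an alkyl halide by an aryloxide. The forecaster judged this aryloxide a fairly weak nucleophile. The forecaster assumed that its charge would spread into the ring and on into the neighbouring isoxazole ring, an electron-withdrawing group. The forecaster pictured the oxygen flanked by a methyl group and the twisted heteroaryl group, with a lone pair able to point outward. The methyl group on C8 was thought to add a small cost compared with a methyl halide. Bromide should be a good leaving group and a far more stable anion than this phenoxide, so the step should be clearly downhill. The forecaster reasoned that contacts between the oxygen and the polarised ethyl hydrogens would hold the two partners, and it argued that the collinear arrangement would give up part of this stabilisation. The forecaster judged the height of the barrier from these effects. The forecaster reasoned that a downhill step should have a transition state leaning somewhat toward the reactants. It expected C8-Br7 to be stretched from its normal length and O1-C8 to remain long compared with the product ether.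

The energies and geometries were computed with OrbMol v2 (a neural network potential). Throughout, gas-phase electronic energy is meant, measured from the complex of both partners, where nothing else is named. The computation gives a 15.6 kcal/mol barrier. The blind guess of 17.0 kcal/mol for the barrier came out 1.4 kcal/mol too high. The path was followed from one initial conformer.

On the bromine side, the reactants have C8-Br7 measuring 1.97 Å at the path's start, and the optimised saddle point shows C8-Br7 measuring 2.45 Å in the transition structure. The guess of 2.33 Å for C8-Br7 proved 0.12 Å too short. For the bonds at that saddle point, GFN2-xTB provided charges and Wiberg bond orders. The computed structure has C8-Br7 with a bond order of 0.51 in the transition structure and C3-O1 with a bond order of 1.30. The substrate has given up charge at the transition state, and the bromoethane has taken up charge at the transition state. On the oxygen side, the calculation places O1-C8 with a bond order of 0.31 at the saddle point and O1-C8 at 2.05 Å in the transition structure, and the product has O1-C8 measuring 1.45 Å at the product end. The blind guess of 2.03 Å for O1-C8 at the transition state was 0.02 Å too short. The potential imitates ωB97M-V in def2-TZVPD.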